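The question: for the step `CC(C)S(=O)(=O)[N:6]=[S@:1](C)[CH2:2][CH:5]=[CH2:3]>>CC(C)S(=O)(=O)[N:6]([CH2:3][CH:5]=[CH2:2])[S:1]C`, how high is the barrier, how long are the two changing bonds at the transition state, and where on the path does that saddle point stand?

At first sight the forecaster reasoned that the step should run clearly downhill. It reasoned that a weak, polar bond between carbon and an ylide-like sulfur would give way to a normal carbon-nitrogen single bond. The sulfur should relax from a hypervalent, formally charged state to an ordinary divalent one.

The step drawn here, read from left to right, is a [2,3] rearrangement of an allyl sulfilimine to an N-allyl sulfenamide.

The drawn structures settle the bookkeeping. In the reactant S1 carries the methyl group, a double bond to N6 and the allyl chain, which runs from C2 through C5 to the terminal carbon C3. N6 bears the sulfonyl group, whose other substituent is an isopropyl group. In the product N6 carries three single bonds: to S1, to the sulfonyl sulfur and to C3. S1 keeps its methyl group and has lost the allyl chain. So C2-S1 breaks and C3-N6 forms. Within the chain C3-C5 drops to a single bond, while C5-C2 rises to a double bond.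

From a step this downhill the forecaster inferred an early transition state. It pictured C2-S1 stretched only modestly from its resting length, and it pictured C3-N6 as still long. The forecaster reasoned that the sulfonyl-stabilized nitrogen would be a weaker nucleophile than a bare anion, and it concluded that this should raise the barrier somewhat. A favourable cyclic arrangement of the reacting atoms should hold that barrier in check.

Energy comes next. Unless the sentence names something else, read every energy as electronic energy at B3LYP-D3(BJ)/def2-TZVP on geometries from B3LYP-D3(BJ)/def2-SVP in the gas phase and every barrier as measured from the minimum at the reactant end of the path. The calculation gives a barrier of 19.0 kcal/mol at B3LYP-D3(BJ)/def2-TZVP//B3LYP-D3(BJ)/def2-SVP in the gas phase, in electronic energy, above the minimum at the reactant end of the path. The blind forecast of 22.0 kcal/mol for the barrier in electronic energy above the minimum at the reactant end of the path at B3LYP-D3(BJ)/def2-TZVP//B3LYP-D3(BJ)/def2-SVP in the gas phase proved 3.0 kcal/mol too high. For the step as a whole the energy balance is a -13.0 kcal/mol reaction energy at B3LYP-D3(BJ)/def2-TZVP//B3LYP-D3(BJ)/def2-SVP in the gas phase, in electronic energy, between the minima at the two ends of the path.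

Now the saddle point itself, a structure with a single imaginary frequency of 234i cm-1. The path has a single stage. The bond to sulfur starts as C2-S1 measuring 1.88 Å at the reactant end of the path and stands as C2-S1 measuring 2.43 Å at the transition state. The forecast of 2.35 Å for C2-S1 proved 0.08 Å too short, which counts as a hit. The bond to nitrogen ends as C3-N6 measuring 1.47 Å at the product end of the path, and the saddle point has C3-N6 measuring 2.38 Å at the transition state. The forecast of 2.15 Å for C3-N6 proved 0.23 Å too short.

Charges and bond orders carry the rest of the answer. Charges are IAO charges and bond orders are Wiberg bond orders in the IAO basis, at B3LYP-D3(BJ)/def2-SVP. Take the charges atom by atom, each pair running from one structure to the next. Sulfur has a charge of 0.87 e on S1 at the reactant end of the path, set beside a charge of 0.58 e on S1 at the transition state. Nitrogen has a charge of -0.96 e on N6 at the reactant end of the path, set beside a charge of -0.84 e on N6 at the transition state. The methylene carbon that leaves sulfur has a charge of -0.36 e on C2 at the reactant end of the path, set beside a charge of -0.26 e on C2 at the transition state. The terminal carbon that meets nitrogen has a charge of -0.26 e on C3 at the reactant end of the path, set beside a charge of -0.21 e on C3 at the transition state.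

The bonds themselves come next. The two bonds at the reacting ends show a bond order of 0.26 for C3-N6 and a bond order of 0.40 for C2-S1. Inside the allyl chain the calculation has a bond order of 1.42 for C5-C2 and a bond order of 1.56 for C3-C5.

How far along are the reacting bonds? C3-N6 stands at 26% of its change in bond order, and C2-S1 stands at 52% of its change in bond order. On average the two forming and breaking bonds stand at 39% of their change in bond order. The motion across the saddle divides as well: of the stretching of the two forming and breaking bonds in the imaginary mode, C3-N6 makes up 63%. Likewise, of the stretching of the two forming and breaking bonds in the imaginary mode, C2-S1 makes up 37%. At the transition state, C3-N6 is less advanced than C2-S1, and along the path C3-N6 lags behind C2-S1. The blind forecast that the transition state would be early holds: the saddle point is early. With the geometries unchanged, a better level, ωB97M-V/def2-TZVP, gives this step a barrier of 26.0 kcal/mol.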